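Student: How close can one get to the barrier and the transition state of this cycloaddition by looking at the drawings alone?

Let us take one case and go through it item by item. A forecaster had the two drawn reactants, the drawn product and the bonds that change, and was told at which level and in which medium the barrier was wanted. It had no energy, no length and no bond order from any calculation.

Here is what the drawings show: partner A is `[CH:6]#[N+:5][NH-:7]`, which bears N5, C6 and N7, and partner B is `[CH:9]#[C:1]c1cccnc1`, which bears C1 and C9. In the labelled reaction `[CH:6]#[N+:5][NH-:7].c1cncc([C:1]#[CH:9])c1>>c1cncc(-[c:1]2[nH:7][n:5][cH:6][cH:9]2)c1` two new bonds appear. C6-C9 forms between the carbon end of the three-atom unit and the unsubstituted alkyne carbon. N7-C1 forms between the nitrogen end and the alkyne carbon that bears the pyridyl ring. The product `c1cncc(-c2ccn[nH]2)c1` has a new five-membered ring next to the pyridine ring.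

The forecaster reasoned that two pi bonds are exchanged for two sigma bonds and that a very stable ring results. It reasoned that the driving force should therefore be large, so that the transition state should come early and both new bonds should still be long there. The forecaster thought that the carbon end of the three-atom unit and the unsubstituted alkyne carbon carry the largest orbital coefficients. It therefore expected C6-C9 to be the shorter of the two contacts. The forecaster judged the carbon bearing the pyridyl ring to be less available, so it expected N7-C1 to be the longer contact. For the barrier, the forecaster assumed that this kind of three-atom unit reacts readily with alkynes. It expected the orientation drawn here to be the less favourable one, which should add something to the barrier.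

Now to the optimised saddle point, where the reacting atoms form a ring of five. It is characterised by a single imaginary frequency of 398i cm-1, and the path runs in one stage. The carbon-carbon contact comes out as C6-C9 at 2.30 Å at the transition state. The forecast of 2.22 Å for C6-C9 was 0.08 Å too short, which counts as a hit. The other contact is N7-C1 at 2.50 Å. For that distance, the forecast of 2.55 Å for N7-C1 was 0.05 Å too long, which counts as a hit.

The next question is how far the bonding has come at this point. A word on definitions: the charges are IAO charges and the bond orders are of Wiberg's kind, in the IAO basis, at B3LYP-D3(BJ)/def2-SVP. On that scale C6-C9 has covered 18% of the way to its product bond order at the transition state, and N7-C1 has covered 13% of the way to its product bond order. As a single figure, the two forming bonds have made 16% of their change in bond order on average. On the position of the saddle point, the blind forecast that the transition state would be early holds: this is an early transition state.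

What remains is the height of the barrier, and that needs a convention: barriers are counted from the separated molecules; unless something else is named they are given in electronic energy, in the gas phase, at ωB97M-V/def2-TZVP//B3LYP-D3(BJ)/def2-SVP. Splitting the barrier at the level of the geometry into its parts, the 9.4 kcal/mol of electronic energy to distort partner A, the 5.9 kcal/mol of electronic energy to distort partner B and the electronic interaction energy of -10.4 kcal/mol between them add up to the barrier of 4.9 kcal/mol in electronic energy above the separated molecules at B3LYP-D3(BJ)/def2-SVP in the gas phase. At the level that was asked for, the calculation gives a barrier in electronic energy above the separated molecules at ωB97M-V/def2-TZVP//B3LYP-D3(BJ)/def2-SVP in the gas phase that comes to 8.3 kcal/mol. The blind forecast of 11.0 kcal/mol for the barrier in electronic energy above the separated molecules at ωB97M-V/def2-TZVP//B3LYP-D3(BJ)/def2-SVP in the gas phase was 2.7 kcal/mol too high.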